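`CC(C)(C)c1cccc[c:8]1[O:1][C:9](C)=[S:5]`

How does the ring get from oxygen over to sulfur in this molecule?

Let us begin with the drawing and take it slowly. Start with C9. It carries a methyl group, a double bond to S5 and a single bond to O1. O1 in turn is joined to C8, a carbon of the benzene ring. The ring carbon next to C8 bears a tert-butyl group, and the four remaining ring carbons carry hydrogen. O1, C9 and S5 make a chain of three atoms, with C9 in the middle and the ring on the oxygen end.

Here is the whole change as drawn: `CC(C)(C)c1cccc[c:8]1[O:1][C:9](C)=[S:5]>>CC(C)(C)c1cccc[c:8]1[S:5][C:9](C)=[O:1]`.

The step drawn here, read from left to right, is a 1,3 shift of an aryl group from oxygen to sulfur in O-aryl thiono compounds.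

Now compare the two sides atom by atom. On the left C8 is bonded to O1, and on the right it is bonded to S5. So C8-S5 forms and C8-O1 breaks. C9 keeps its methyl group, O1-C9 rises to a double bond, and C9-S5 drops to a single bond. The tert-butyl group stays on the ring carbon next to C8, and the ring keeps all six of its carbons. The molecule gains and loses no atom.

The drawing stops there. It shows the two ends and gives no heights or distances, and those have to come from the calculation. Two conventions will help you read what comes next. What follows is electronic energy at B3LYP-D3(BJ)/def2-SVP in the gas phase, with each barrier counted from the minimum at the reactant end of the path, wherever nothing else is named. In the same way, bond orders are Wiberg bond orders in the IAO basis.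

Where does the transition state lie? The transition state lies at 49% of the stretch of the path in which the bonds change. Is that early, central or late? Early or late is judged here by the bond orders: on average the two forming and breaking bonds have come 54% of their way at the transition state (early under 40%, late over 60%), which makes it central; the place on the way, in per cent of the stretch, is a second measure. Along the path the bonds change in one stage.

Now look at the two bonds at the ring carbon, C8-S5 and C8-O1. The point at 49% of the stretch of the path in which the bonds change has an electronic energy at B3LYP-D3(BJ)/def2-SVP in the gas phase of 41.9 kcal/mol above the minimum at the reactant end of the path, with 2.35 Å for C8-S5 (bond order 0.51), 1.92 Å for C8-O1 (0.40).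

How high is the barrier for this step? The climb comes out as a barrier of 41.9 kcal/mol at B3LYP-D3(BJ)/def2-SVP in the gas phase, in electronic energy, above the minimum at the reactant end of the path. Beside it stands a barrier of 44.8 kcal/mol at ωB97M-V/def2-TZVP//B3LYP-D3(BJ)/def2-SVP in the gas phase, in electronic energy, above the minimum at the reactant end of the path.

Stay with the same two bonds, C8-S5 and C8-O1, and move on along the path. The point at 76% of the stretch of the path in which the bonds change has an electronic energy at B3LYP-D3(BJ)/def2-SVP in the gas phase of 31.2 kcal/mol above the minimum at the reactant end of the path, with 2.17 Å for C8-S5 (bond order 0.83), 2.16 Å for C8-O1 (0.10). From the point at 76% of that stretch the energy has 41.0 kcal/mol yet to fall to the minimum at the product end of the path. The calculation gives the step a -9.8 kcal/mol reaction energy at B3LYP-D3(BJ)/def2-SVP in the gas phase, in electronic energy, between the minima at the two ends of the path.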